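Notes to self on the ring opening of `Nc1cnn[nH]1`. The forecaster could see the two drawn structures, the list of bonds that change, the method and the medium. It could see no energy, no length and no bond order from the calculation.

What the drawings say, written out as `N[c:3]1[nH][n:1][n:7][cH:6]1>>N[CH+:3]N[N-:1][N+:7]#[C-:6]`. The reactant is a five-membered ring that carries an amino group on C3 and a hydrogen, H6, on C6. In the product `[C-:6]#[N+:7][N-:1]N[CH+:3]N` the ring is gone. C3-C6 breaks, C6-H6 breaks and C3-H6 forms, so H6 moves from one carbon to its neighbour while the link between those two carbons is cut. The three reacting atoms C3, C6 and H6 make a ring of three atoms at the transition state. As drawn, the product has a positive formal charge on C3, a negative one on N1, and a terminal C6 with a negative formal charge next to a positive N7.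

Now the forecast. The forecaster reasoned that the step should be very costly. It argued that the cyclic stabilisation of the ring would be lost, that a carbon-carbon sigma bond would have to be cut, and that charges would be separated with no surroundings to help. The forecaster thought the amino group would support the developing cationic centre at C3 and would ease the shift of H6 toward it. It expected the product to lie high above the reactant, and it inferred that the transition state should look like the product. The forecaster therefore pictured a strongly stretched C3-C6 at the saddle point. It also expected H6 to sit already close to C3 while still being held by C6.

Next, the geometry that the calculation gives. The saddle point shows lengths of 1.58 Å for C3-H6 and 1.20 Å for C6-H6 and 2.26 Å for C3-C6 at the transition state. For reference, the starting ring has C3-C6 measuring 1.39 Å at the reactant end of the path and C6-H6 measuring 1.09 Å. The hydrogen is still on the side it came from: C6-H6 at the transition state, 1.20 Å, is shorter than C3-H6, 1.58 Å. The vibrational analysis gives a single imaginary frequency of 1251i cm-1, and of the stretching of the three forming and breaking bonds in the imaginary mode, C3-H6 makes up 86%.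

How far has each bond gone? A convention is needed here: by bond order is meant the Wiberg bond order in the IAO basis, by charge the IAO charge, at B3LYP-D3(BJ)/def2-SVP. For the carbon-carbon bond, C3-C6 stands at 73% of its change in bond order at the transition state. For the two bonds to hydrogen, C6-H6 stands at 31% of its change in bond order, and C3-H6 stands at 28% of its change in bond order. On the relation of ring cleavage and hydrogen arrival, at the transition state, C3-H6 is less advanced than C3-C6. Over all three, on average the three forming and breaking bonds stand at 44% of their change in bond order at the transition state. The calculation also gives a synchronicity of 0.67 at the transition state, and along the path the bonds change in one stage.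

Then the energies, with the convention up front: barriers are counted from the minimum at the reactant end of the path; unless something else is named they are given in electronic energy, in the gas phase, at ωB97M-V/def2-TZVP//B3LYP-D3(BJ)/def2-SVP. For the climb the calculation gives a barrier of 112.0 kcal/mol in electronic energy above the minimum at the reactant end of the path at ωB97M-V/def2-TZVP//B3LYP-D3(BJ)/def2-SVP in the gas phase. For the whole step it gives a reaction energy of 72.3 kcal/mol in electronic energy between the minima at the two ends of the path at ωB97M-V/def2-TZVP//B3LYP-D3(BJ)/def2-SVP in the gas phase.

Verdicts, item by item. On the energy, the blind forecast of 70.0 kcal/mol for the barrier in electronic energy above the minimum at the reactant end of the path at ωB97M-V/def2-TZVP//B3LYP-D3(BJ)/def2-SVP in the gas phase came out 42.0 kcal/mol too low. On where the saddle point sits along the path, the blind forecast that the transition state would be late does not hold: this is a central transition state. On the new bond to hydrogen, the blind forecast of 1.35 Å for C3-H6 at the transition state came out 0.23 Å too short. On the opening ring bond, the forecast of 2.00 Å for C3-C6 came out 0.26 Å too short.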